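When someone quotes "the barrier" of this step, which number do they mean?

Begin with the drawing: `CS(=O)(=O)[N:8]=[N+:3]=[N-:7].CC/[CH:6]=[CH:4]/C>>CC[C@H:6]1[N:8](S(C)(=O)=O)[N:3]=[N:7][C@@H:4]1C`. On the left, N8 carries a sulfonyl group with a methyl group on its sulfur, and N8 stands at one end of the chain N8, N3, N7. N7, at the other end, carries nothing else. In the alkene, C6 bears an ethyl group and C4 bears a methyl group. On the right, N8 is bonded to C6 and N7 to C4, so two bonds form and a ring of five atoms closes. C6-C4 drops to a single bond, and so does N8-N3.

As drawn, from left to right, this step is a 1,3-dipolar cycloaddition of an azide to an alkene.

Your question now splits in two. In which kind of energy is the barrier quoted, and from what zero is it counted? We need one setting to start from. The setting, unless another is named: electronic energy, ωB97M-V/def2-TZVP//B3LYP-D3(BJ)/def2-SVP, the gas phase, with a barrier measured from the separated molecules. The step has a barrier of 18.4 kcal/mol in electronic energy above the separated molecules at ωB97M-V/def2-TZVP//B3LYP-D3(BJ)/def2-SVP in the gas phase.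

Now take the kinds of energy one at a time. What does zero-point energy do? The step then has a barrier of 19.7 kcal/mol in electronic energy with zero-point energy above the separated molecules at ωB97M-V/def2-TZVP//B3LYP-D3(BJ)/def2-SVP in the gas phase. The barrier, counted from the separated molecules, rises by 1.3 kcal/mol when electronic energy with zero-point energy takes the place of electronic energy at B3LYP-D3(BJ)/def2-SVP in the gas phase. And enthalpy? For enthalpy the step has a barrier of 19.1 kcal/mol in enthalpy above the separated molecules at ωB97M-V/def2-TZVP//B3LYP-D3(BJ)/def2-SVP in the gas phase. The barrier, counted from the separated molecules, moves by 0.7 kcal/mol when enthalpy takes the place of electronic energy at B3LYP-D3(BJ)/def2-SVP in the gas phase: the two values count as about the same.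

Free energy is the next kind, and the calculation places the saddle point at a barrier of 32.6 kcal/mol in free energy (harmonic, 1 atm) above the separated molecules at ωB97M-V/def2-TZVP//B3LYP-D3(BJ)/def2-SVP in the gas phase. The barrier, counted from the separated molecules, rises by 14.2 kcal/mol when free energy (harmonic, 1 atm) takes the place of electronic energy at B3LYP-D3(BJ)/def2-SVP in the gas phase. The treatment of low modes is a further choice, and here the step has a barrier of 33.3 kcal/mol in free energy (low modes after Grimme, 1 atm) above the separated molecules at ωB97M-V/def2-TZVP//B3LYP-D3(BJ)/def2-SVP in the gas phase.

One choice remains. A standard state says at what fixed concentration of dissolved molecules, or what fixed pressure of a gas, each species is counted in a free energy. Turning to the molar standard state, the step has a barrier of 30.8 kcal/mol in free energy (harmonic, 1 M) above the separated molecules at ωB97M-V/def2-TZVP//B3LYP-D3(BJ)/def2-SVP in the gas phase. With low modes after Grimme as well, the count comes to a barrier of 31.4 kcal/mol in free energy (low modes after Grimme, 1 M) above the separated molecules at ωB97M-V/def2-TZVP//B3LYP-D3(BJ)/def2-SVP in the gas phase.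

Where does the count begin? A second starting point gives the step a barrier of 23.4 kcal/mol in electronic energy above the complex of the two partners at ωB97M-V/def2-TZVP//B3LYP-D3(BJ)/def2-SVP in the gas phase. Counted from the complex of the two partners the barrier in electronic energy at B3LYP-D3(BJ)/def2-SVP in the gas phase is 8.6 kcal/mol higher than counted from the separated molecules. Keep basis-set superposition in mind: with a double-zeta basis, partners that sit close use each other's basis functions, so the complex and the saddle point both come out a few kcal/mol too low relative to the separated molecules. Free energy from this zero comes out as a barrier of 25.3 kcal/mol in free energy (low modes after Grimme, 1 atm) above the complex of the two partners at ωB97M-V/def2-TZVP//B3LYP-D3(BJ)/def2-SVP in the gas phase.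

Where does the step lead? The step has a reaction energy that comes to -27.4 kcal/mol in electronic energy between the minima at the two ends of the path at ωB97M-V/def2-TZVP//B3LYP-D3(BJ)/def2-SVP in the gas phase. The path also has a reaction energy that comes to -22.1 kcal/mol in electronic energy between the minima at the two ends of the path at B3LYP-D3(BJ)/def2-SVP in the gas phase.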